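`CO/[CH:8]=[CH:7]/[CH:4]=[CH2:2].C[C:3]([N+](=O)[O-])=[CH2:6]`

What does one group on C8 do to the ring closure between a diene and `C=C(C)[N+](=O)[O-]`?

The two reactions differ in that group and in nothing else. The methoxy member is `CO/[CH:8]=[CH:7]/[CH:4]=[CH2:2].C[C:3]([N+](=O)[O-])=[CH2:6]>>CO[C@H:8]1[CH:7]=[CH:4][CH2:2][CH2:6][C@@:3]1(C)[N+](=O)[O-]`, and the methyl member is `C/[CH:8]=[CH:7]/[CH:4]=[CH2:2].C[C:3]([N+](=O)[O-])=[CH2:6]>>C[C@H:8]1[CH:7]=[CH:4][CH2:2][CH2:6][C@@:3]1(C)[N+](=O)[O-]`. C8 is itself a reacting atom: C8-C3 forms there, and C2-C6 forms at the other end of the diene in the same step. C4-C7 rises to a double bond, while C2-C4, C7-C8 and C6-C3 each drop to a single bond. Three questions are open. What happens to the barrier? What happens to the new bond at C8, and to its partner at the far end? Where does each reaction end?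

The barrier comes before the rest. For all the energies here, the level is ωB97M-V/def2-TZVP//B3LYP-D3(BJ)/def2-SVP in the gas phase and the energies are given in electronic energy, unless something else is named; a barrier is counted from the separated molecules. Comparing the two groups, the calculation finds that going from the methyl member to the methoxy member lowers the barrier in electronic energy above the separated molecules at ωB97M-V/def2-TZVP//B3LYP-D3(BJ)/def2-SVP in the gas phase by 2.8 kcal/mol, from 15.8 kcal/mol to 13.0 kcal/mol.

Now the transition states, where the reacting atoms form a ring of six atoms, in an endo shape, in each member. The bond to ask about is C8-C3, the one at the atom that carries the group, and C2-C6 stands beside it. How long are these two bonds? In the computed structures, C2-C6 at the transition state of the methyl member, 2.02 Å, is shorter than C8-C3, 2.69 Å. In the other member, C2-C6 at the transition state of the methoxy member, 2.03 Å, is shorter than C8-C3, 2.70 Å.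

How far has each bond come? Here by bond order is meant the Wiberg bond order in the IAO basis, at B3LYP-D3(BJ)/def2-SVP. For the methyl group, at the transition state of the methyl member, C2-C6 is further along than C8-C3. For the methoxy group, C2-C6 is further along than C8-C3 at the transition state of the methoxy member.

Do the two structures differ in these measures? Set side by side, the two members are about the same in the C2-C6 distance, the C8-C3 distance, the share of its change in bond order that C2-C6 has made and the share of its change in bond order that C8-C3 has made, all at the transition state.

Where on the path do these saddle points lie? The calculation places them so that the transition state is early in both members.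

Where does each reaction end? Comparing the two sides of each reaction, the computed result is that the reaction energy in electronic energy between the separate, relaxed molecules of the two sides at ωB97M-V/def2-TZVP//B3LYP-D3(BJ)/def2-SVP in the gas phase for the methoxy member, -44.0 kcal/mol, is higher than that for the methyl member, -47.6 kcal/mol.

And how do the barriers look at the level of the geometries? There, the calculation has it that the barrier in electronic energy above the separated molecules at B3LYP-D3(BJ)/def2-SVP in the gas phase for the methyl member, 7.4 kcal/mol, is higher than that for the methoxy member, 4.0 kcal/mol.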